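Start with what is drawn, and trust nothing beyond it yet. For the oxazol-2-yl member the reaction reads `COC(=O)C[N:9]=[N+:4]=[N-:5].c1coc(C[C:3]#[CH:6])n1>>COC(=O)C[n:9]1[n:4][n:5][cH:6][c:3]1Cc1ncco1`. What sits on the reacting atoms? The azide `COC(=O)C[N:9]=[N+:4]=[N-:5]` is common to all four members: N9 carries a methylene that leads to a methyl ester, N4 is the middle nitrogen, and N5 is the free end of the chain. Its partner is a terminal alkyne. C6 carries a hydrogen, while C3 carries a methylene, and that methylene is where the members part.

What has to change? Two bonds form, N9-C3 and N5-C6. The product `COC(=O)C[n:9]1[n:4][n:5][cH:6][c:3]1Cc1ncco1` has a five-membered ring made of N9, N4, N5, C6 and C3. The middle nitrogen N4 forms neither new bond, and C3 and C6 stay joined to each other in the ring. As drawn, the methylene of the ester and the varied side chain stand on neighbouring ring atoms.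

What differs from member to member? The four alkynes are `[CH:6]#[C:3]Cc1ncco1`, `[CH:6]#[C:3]CF`, `[CH:6]#[C:3]CC(F)F` and `[CH:6]#[C:3]CC(F)(F)F`. In each of them the variation stands on the methylene at C3, and it touches no reacting atom directly. In the fluoro member the fluorine sits on that methylene itself. In the difluoromethyl and trifluoromethyl members the methylene holds one further carbon, and the fluorines sit there. In the oxazol-2-yl member the methylene is joined to a five-membered ring, at the ring carbon between oxygen and nitrogen. That makes three groups as drawn: fluorine on the methylene, fluorine one carbon out, and a ring. Nothing in the drawing says how high the climb is, how evenly the two bonds grow, or whether a change at this position reaches the reacting atoms at all.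

What could such a change do to the barrier? A blind forecast, made from the structures, would start from the alkyne. The forecaster reasoned that pulling electron density out of the alkyne should reduce the barrier. It reasoned that the trifluoromethyl group would withdraw most strongly and that the difluoromethyl group would come next, but that ranking is mistaken: a fluorine on the methylene itself withdraws at least as strongly as either. The forecaster judged that the lone fluorine should rank behind these two, since its lone pairs could push back and repel the approaching end of the azide. The forecaster thought that the oxazol-2-yl ring would have the weakest effect on the alkyne. The forecaster expected that the barriers would rise in the order trifluoromethyl, difluoromethyl, fluoro, oxazol-2-yl.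

What has to be known now is the height of each barrier. Here the level is ωB97M-V/def2-TZVP//B3LYP-D3(BJ)/def2-SVP in the gas phase, energies are told in electronic energy and a barrier is measured from the separated molecules, save where something else is named. The blind forecast that the barriers would rise in the order the trifluoromethyl member, the difluoromethyl member, the fluoro member and the oxazol-2-yl member does not hold: in rising order of the barrier in electronic energy above the separated molecules at ωB97M-V/def2-TZVP//B3LYP-D3(BJ)/def2-SVP in the gas phase: the oxazol-2-yl member, 15.0 kcal/mol; the fluoro member, 17.7 kcal/mol; the difluoromethyl member, 19.3 kcal/mol, and the trifluoromethyl member, 19.3 kcal/mol, about the same. The four values span a range of 4.3 kcal/mol between the lowest and the highest value of the barrier in electronic energy above the separated molecules at ωB97M-V/def2-TZVP//B3LYP-D3(BJ)/def2-SVP in the gas phase in the series.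

A height alone leaves the saddle point itself unseen, and the structures there deserve a look. By bond order is meant the Wiberg bond order in the IAO basis, at B3LYP-D3(BJ)/def2-SVP. How far has the ring closure come? The transition state is early in all four members. In figures, the two forming bonds have made 22% of their change in bond order on average at the transition state of the oxazol-2-yl member, and the two forming bonds have made 22% of their change in bond order on average at the transition state of the fluoro member. For the two members with the fluorinated carbon, the two forming bonds have made 22% of their change in bond order on average at the transition state of the difluoromethyl member, and the two forming bonds have made 22% of their change in bond order on average at the transition state of the trifluoromethyl member.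

Then the distances, member by member. N9-C3 at the transition state of the oxazol-2-yl member, 2.23 Å, is longer than N5-C6, 2.12 Å, and N9-C3 at the transition state of the fluoro member, 2.19 Å, is longer than N5-C6, 2.13 Å. N9-C3 at the transition state of the difluoromethyl member, 2.25 Å, is longer than N5-C6, 2.12 Å, and N5-C6 at the transition state of the trifluoromethyl member, 2.15 Å, is shorter than N9-C3, 2.22 Å.

Do unequal distances mean that one bond has come further than the other? The bond orders are the test. At the transition state of the oxazol-2-yl member, N5-C6 and N9-C3 are about equally far along, with a synchronicity of 0.92 at the transition state of the oxazol-2-yl member. At the transition state of the fluoro member, N5-C6 and N9-C3 are about equally far along, with a synchronicity of 0.94 at the transition state of the fluoro member. N5-C6 and N9-C3 are about equally far along at the transition state of the trifluoromethyl member, with a synchronicity of 0.95 at the transition state of the trifluoromethyl member. For the difluoromethyl member the calculation supplies a synchronicity of 0.91 at the transition state of the difluoromethyl member.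

One quantity remains to be tested, the energy of the whole step from the separate molecules to the ring. In the calculation, in rising order of the reaction energy in electronic energy between the separate, relaxed molecules of the two sides at ωB97M-V/def2-TZVP//B3LYP-D3(BJ)/def2-SVP in the gas phase: the oxazol-2-yl member, -78.2 kcal/mol, and the fluoro member, -77.7 kcal/mol, about the same; the trifluoromethyl member, -76.5 kcal/mol, and the difluoromethyl member, -76.3 kcal/mol, about the same. Does the reaction energy go along with the barrier here?

Among the four members, in every pair that differs in both, the lower barrier in electronic energy above the separated molecules at ωB97M-V/def2-TZVP//B3LYP-D3(BJ)/def2-SVP in the gas phase goes with the lower reaction energy between the separate, relaxed molecules of the two sides; in one further pair the barrier differs though the reaction energy does not.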